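I begin with what is drawn. The hydrogen member is `C[NH:7][C:1](=O)[CH2:5]O`, the amino member `C[NH:7][C:1](=O)[CH:5](N)O`. In both, N7 carries H7 and a methyl group, and N7 is bonded to the carbonyl carbon C1. C1 is bonded to C5. C5 carries a hydroxyl group in both members.

Next, the bonds. C5-H7 forms. N7-H7 breaks. C5-C1 breaks. The products are a methyl isocyanate, `C[N:7]=[C:1]=O`, and the fragment built on C5: `[CH3:5]O` in one case, `N[CH2:5]O` in the other. The reacting atoms N7, H7, C5 and C1 form a ring of four atoms at the transition state.

Now the one change. A hydrogen on C5 is replaced by an amino group. I note where that is: directly on an atom that gains one bond and gives up another.

What would one expect from the structures alone? The forecaster pictured negative charge building on C5 at the saddle point. It reasoned that the lone pair of the amino group would repel that charge, but that the nitrogen would also pull density away and offer empty orbitals to take it up; the point about orbitals is mistaken, as an amino nitrogen has a full octet and no low-lying empty orbitals. The forecaster judged that the net effect would be stabilising. It thought the amino group would also weaken the bond from C5 to the carbonyl carbon in the reactant. The forecaster therefore expected the amino member to have the lower barrier, by a gap of a few units.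

I need energies now, and their convention: energies are given in electronic energy at B3LYP-D3/TZVP in the gas phase, unless something else is named, and a barrier is counted from the reactant as the data set optimised it on its own. The energies are the RGD1 data set's own, at B3LYP-D3/TZVP; the set assigned each saddle point to its reaction with a trained classifier and reports no path followed from any of them at a DFT level; bond orders and charges are ours, at B3LYP-D3(BJ)/def2-SVP on the data set's geometries.

Which member: the blind forecast that the amino member would have the lower barrier does not hold: the barrier in electronic energy at B3LYP-D3/TZVP in the gas phase (above the reactant as the data set optimised it on its own) for the hydrogen member, 85.9 kcal/mol, is lower than that for the amino member, 92.8 kcal/mol. On the size of the gap, the blind forecast of 3.0 kcal/mol for the gap by which the amino member would lie below the other, both barriers taken in electronic energy at B3LYP-D3/TZVP in the gas phase (above the reactant as the data set optimised it on its own), came out 9.9 kcal/mol too large. Set side by side, the barrier in electronic energy at B3LYP-D3/TZVP in the gas phase (above the reactant as the data set optimised it on its own) of the amino member lies 6.9 kcal/mol above that of the hydrogen member.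

I turn to the two saddle points. A word on the quantities: bond orders are Wiberg bond orders in the IAO basis and charges are IAO charges, at B3LYP-D3(BJ)/def2-SVP on the data set's geometries. The changed group stands on C5. I ask about the two bonds of C5 and then about the bond from N7 to H7. For the amino member, C5-C1 is further along than C5-H7 at the transition state of the amino member. Also, N7-H7 is further along than C5-H7 at the transition state of the amino member. For the two breaking bonds, at the transition state of the amino member, N7-H7 and C5-C1 are about equally far along. Now the other saddle point: at the transition state of the hydrogen member, N7-H7 is further along than C5-H7. On position, the transition state is central in both members.

Then the charge on the substituted carbon: the charge on C5 at the transition state of the amino member, 0.02 e, is more positive than that at the transition state of the hydrogen member, -0.21 e. For the rest, the two members are about the same in the mean share of their change in bond order that the three forming and breaking bonds have made, the charge on H7, the charge on N7, the charge on C1 and the synchronicity, all at the transition state.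

Finally the product side: the reaction energy in electronic energy at B3LYP-D3/TZVP in the gas phase (between the molecules of the two sides, each as the data set optimised it on its own) for the amino member, 21.3 kcal/mol, is higher than that for the hydrogen member, 18.4 kcal/mol.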